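The groups on and next to the reacting atoms can be read from the drawing: `Br[C:6]#[N+:5][O-:3].COC[C:9](C(F)F)=[O:2]>>COC[C@@:9]1(C(F)F)[O:3][N:5]=[C:6](Br)[O:2]1`. The step drawn here, read from left to right, is a 1,3-dipolar cycloaddition of a nitrile oxide to a carbonyl group. In `[O-:3][N+:5]#[C:6]Br`, a bromine atom sits on C6, and C6 is triple-bonded to N5; N5 bears the formal positive charge and carries O3, which bears the formal negative charge. In `COC[C:9](=[O:2])C(F)F`, the ketone carbon C9 is double-bonded to O2 and bears a difluoromethyl group and a methoxymethyl group. The fluorine atoms stand on the carbon directly attached to C9, and the ether oxygen of the other group is one carbon removed from it. Two bonds form: C6-O2 joins the nitrile oxide carbon to the carbonyl oxygen, and O3-C9 joins the nitrile oxide oxygen to the carbonyl carbon. C6-N5 is drawn as a double bond in `COC[C@@:9]1(C(F)F)[O:3][N:5]=[C:6](Br)[O:2]1`, and O2-C9 drops to a single bond. That product is a five-membered ring, running C9, O3, N5, C6, O2 and closing back on C9, and it carries no formal charge. C9 is drawn there with a defined configuration. One level serves throughout, B3LYP-D3(BJ)/def2-SVP, and the energies are electronic; a solvent model enters by single points alone, on the geometries optimised in the gas phase; each barrier stands above the separated molecules. From the gas phase to a conductor-like polarizable continuum model of toluene this step's barrier goes from 6.2 kcal/mol to 7.6 kcal/mol: the change of medium shifts the barrier by +1.4 kcal/mol. Across the 72 steps counted in this class, eight of ten shifts lie from +1.2 kcal/mol to +1.9 kcal/mol, around a median of +1.5 kcal/mol; this step, itself counted, lies within that span. Should a further step of the class come up, the barrier in the gas phase plus 1.5 kcal/mol serves as the estimate of the one in the conductor-like model of toluene; the margin on that is 0.4 kcal/mol, the span's greatest distance from the median; the margin takes up the spread of the shift: how near a continuum model comes to a real solvent is another matter. Taking this step as the case, 6.2 kcal/mol plus 1.5 kcal/mol is 7.7 kcal/mol; computed in the conductor-like model of toluene, the barrier is 7.6 kcal/mol, so that 0.1 kcal/mol lies between the two, inside the margin; the barrier in the gas phase, left as it is, lies 1.4 kcal/mol from the value computed in the conductor-like model of toluene.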